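The part that moves is an aryl ring, turning on the single bond that ties it to a fused bicyclic ketone; the answer begins by naming what flanks that bond in each structure.

`[c:1]1([c:4](-[c:3]2[c:7](c3c([nH][c:8]2[CH3:5])cc(c(Cl)c3)OC)=O)[cH:2]cc(OC)c1F)F` is compound P, a quinolone with a methoxy group and a chlorine on its benzo ring and a ring nitrogen bearing hydrogen; the phenyl ring on C3 carries fluorines on adjacent carbons and a methoxy group. Around C3-C4 of compound P, C8 bears a methyl group, C7 bears a carbonyl oxygen, C1 bears a fluorine and C2 bears a hydrogen.

`c1cc[c:16](F)[c:14]([c:15]1[F:10])-[c:11]1[c:12](c2cc(Cl)c(cc2[nH][c:9]1[CH3:13])OC)=O` is compound Q, which has the quinolone core of compound P, with the methoxy group and chlorine in the same places, and a difluorophenyl ring on C11 that carries hydrogens on its remaining carbons. Next to the axis of compound Q, C9 bears a methyl group, C12 bears a carbonyl oxygen, C16 bears a fluorine and C15 bears a fluorine.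

`[c:24]1([c:21](-[c:19]2[c:18](=[O:22])c3c(cc(cc3)OC(=O)/C=C/c3csc(C)n3)o[c:20]2C)[c:23](ccc1)[F:17])Cl` is compound R, a chromone, with oxygen in the ring where the quinolones have nitrogen; its benzo ring carries an ester oxygen, the ester runs through an alkene to a methylthiazole, and C19 holds a phenyl ring carrying different halogens. Around C21-C19 of compound R, C24 bears a chlorine, C23 bears a fluorine, C18 bears a carbonyl oxygen and C20 bears a methyl group.

In each the step is a biaryl-type turn through the plane. How do the barriers rank, from lowest to highest, as the atoms on the turning ring change? The neural network potential OrbMol v2 produced energies and geometries.

Take each molecule in turn, following the motion from the outset to the finish, and start with the quinolone that keeps a ring hydrogen beside the turning bond. At the top C8 of compound P faces C2 and C7 faces C1. At the top the twist of one ring against the other of compound P comes to 5°; it is about 70° at the outset and about 70° at the finish. At the top, where C8 of compound P meets C2, H5···H2 is down to 2.03 Å. Barriers count from the starting form, as gas-phase electronic energy. The calculation then gives a 21.5 kcal/mol barrier for compound P. A single starting conformer stands behind each barrier. The end minus the start of compound P is 0.2 kcal/mol, too little to call one the lower. A single saddle point was computed per molecule, and others may exist.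

The difluorophenyl case comes next, on the same core. Going through the plane brings C9 of compound Q past C15 and C12 past C16. The angle between the two ring planes of compound Q moves from about 65° through 5° at the top to about 65°. On the edge where C9 of compound Q faces C15, the closest contact at the top is H13···F10 at 2.24 Å. The path then requires a climb of 27.6 kcal/mol to the saddle point for compound Q. The end minus the start of compound Q comes to 0.1 kcal/mol, and the two count as level. The potential approximates ωB97M-V with def2-TZVPD.

The chromone comes last, with its ester and thiazole far from the turning bond. At the top C23 of compound R faces C18 and C24 faces C20. At the outset the twist of one ring against the other of compound R is about 70°, at the top 9°, at the finish about 70°. Where C23 of compound R passes C18, the nearest approach is F17···O22 at 2.47 Å. Here the computation gives a climb of 34.3 kcal/mol to the saddle point for compound R. The barriers rise in the order compound P, compound Q, compound R. The end of compound R lies at 0.2 kcal/mol against the start, which counts as level. These molecules differ in more than the groups next to the axis.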